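`CC[C:8]#[N+:1][CH2-:2].O=[N+]([O-])[C:7]1=[CH:9]CCC1>>CC[C:8]1=[N:1][CH2:2][C@:7]2([N+](=O)[O-])CCC[C@H:9]12`

`CC[C:8]#[N+:1][CH2-:2].FC(F)(F)[C:7]1=[CH:9]CCC1>>CC[C:8]1=[N:1][CH2:2][C@@:7]2(C(F)(F)F)CCC[C@@H:9]12`

The pair shown is made of two reactions of a single class: each time, from left to right as drawn, a 1,3-dipolar cycloaddition of a nitrile ylide to an alkene.

Both reactions start from the same nitrile ylide, a three-atom chain of C8, N1 and C2: C8 carries an ethyl group and a triple bond to N1, N1 a formal plus charge, and the methylene end C2 a formal minus charge. The second partner in both is a five-membered carbon ring with one double bond. That double bond runs between C9, which carries a hydrogen, and C7, which carries the varied group. On the right-hand side, each member has a single product made of two five-membered rings sharing one bond. Two bonds are new there: C8-C9 forms and C2-C7 forms. C9-C7 drops to a single bond, and it is the bond the two rings share. The triple bond of the ylide is a double bond in the product, and the formal charges on N1 and C2 are gone. The one group that is changed stands on C7: a nitro group in the nitro member, bound through its nitrogen, and a trifluoromethyl group in the trifluoromethyl member, bound through its carbon. On both sides of each reaction, it sits directly on an atom whose bonds change.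

The structures of reactants and products were optimised once, in the gas phase, and both media use them; lower means more negative or less positive, and a lower member is named only where the two differ by more than 1.0 kcal/mol; the reaction energies compared are electronic ones, from the single level B3LYP-D3(BJ)/def2-SVP; right-hand side less left-hand side, taken between the separate, relaxed molecules of the two sides: that is either member's reaction energy.

The nitro member has a reaction energy of -74.9 kcal/mol in the gas phase, the trifluoromethyl member one of -75.6 kcal/mol: too close to call, the difference being 0.7 kcal/mol.

In a conductor-like polarizable continuum model of acetonitrile, -74.0 kcal/mol is computed as the reaction energy of the nitro member, -75.3 kcal/mol as that of the trifluoromethyl member, so that the trifluoromethyl member lies 1.3 kcal/mol lower.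

On paper, the trifluoromethyl member's reaction forwards and the nitro member's backwards add up to an exchange, whose energy is the trifluoromethyl member's reaction energy less the nitro member's.

As the medium changes, the nitro member's reaction energy shifts by +0.9 kcal/mol, the trifluoromethyl member's by +0.3 kcal/mol; the difference between the two changes by 0.6 kcal/mol, from -0.7 kcal/mol to -1.3 kcal/mol.

From 315 reactions of this class 328 pairs were formed and counted: a pair's difference changes by a median of 0.4 kcal/mol, against 0.5 kcal/mol for a reaction energy alone, both as sizes; in eight pairs out of ten the change is 0.7 kcal/mol or less; a lower member can be named in the gas phase in 225 pairs: in the conductor-like model of acetonitrile the same member is lower in 216, the other in none, and the call is too close in 9; this pair is one of the pairs counted for the class.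

Looking ahead to the next pair of this class, the difference in the gas phase serves as the estimate in the conductor-like model of acetonitrile, to within 0.7 kcal/mol eight times out of ten; of the 225 ranked pairs the ranking survives in 216; single reaction energies are shifted more, but less than twice as much: 0.5 kcal/mol against 0.4 kcal/mol in the median; whether the continuum model is right in itself, these counts do not say.

In this pair the difference changes by 0.6 kcal/mol, within the rule's 0.7 kcal/mol; the call is too close in the gas phase; in the conductor-like model of acetonitrile the lower reaction energy belongs to the trifluoromethyl member.

How often such an estimate holds was counted on some computed cases of the class; for further cases it may hold less often.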